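`CC[C:6](=[CH2:1])[CH:5]=[O:3].C1C[CH:7]=[CH:2]1>>CC[C:6]1=[CH:5][O:3][C@H:7]2CC[C@H:2]2[CH2:1]1`

`Cl[C:6](=[CH2:1])[CH:5]=[O:3].C1C[CH:7]=[CH:2]1>>Cl[C:6]1=[CH:5][O:3][C@@H:7]2CC[C@@H:2]2[CH2:1]1`

Taken from left to right as drawn, each of the two reactions is a hetero-Diels-Alder reaction of a heterodiene with an alkene.

Same in both reactions: cyclobutene stands on the left-hand side with its double bond C2-C7, and beside it stands an aldehyde whose chain runs O3, C5, C6, C1, with double bonds at C5-O3 and C1-C6. The right-hand side of each holds a single molecule, with a six-membered ring of O3, C5, C6, C1, C2 and C7 that shares C2 and C7 with the old four-membered ring. Two bonds are new on the right-hand side: C1-C2 forms and O3-C7 forms. The three double bonds of the left-hand side are gone: C1-C6, C5-O3 and C2-C7 each drops to a single bond. C6-C5 rises to a double bond, inside the new ring. The one changed group: the ethyl member has an ethyl group on C6, and the chloro member has a chlorine atom there. On both sides of each reaction this group sits directly on C6, an atom whose bonds change. C6 takes part in neither new bond, but it is bonded to C1, which carries the new bond C1-C2, and to C5.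

Only the medium changes; the reaction energies stay electronic and at B3LYP-D3(BJ)/def2-SVP; a reaction energy is, for both members, the difference between the separate, relaxed molecules of the two sides, left-hand side subtracted from right-hand side; lower means further towards the negative; at 1.0 kcal/mol or less apart, two reaction energies are too close to call; the same structures, those optimised in the gas phase, are used in both media.

In the gas phase the reaction energy of the ethyl member is -34.6 kcal/mol and that of the chloro member -38.1 kcal/mol; the difference comes to 3.5 kcal/mol, and the lower value belongs to the chloro member.

Taken in a conductor-like polarizable continuum model of toluene, the reaction energy is -33.3 kcal/mol in the ethyl member's case and -37.5 kcal/mol in the chloro member's: the chloro member is lower in reaction energy by 4.2 kcal/mol.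

The difference, the chloro member's reaction energy less the ethyl member's, is what a formal exchange would cost or give: the chloro member's reaction forwards together with the ethyl member's backwards.

Putting the conductor-like model of toluene in place of the gas phase shifts the ethyl member's reaction energy by +1.3 kcal/mol and the chloro member's by +0.6 kcal/mol: the difference goes from -3.5 kcal/mol to -4.2 kcal/mol, a change of 0.7 kcal/mol.

In this class, where 112 pairs of 141 reactions are counted, one reaction energy shifts by 1.4 kcal/mol and a pair's difference by 0.3 kcal/mol (median sizes); in eight pairs out of ten the difference changes by 0.7 kcal/mol at most; a lower member can be named in the gas phase in 76 pairs: in the conductor-like model of toluene the same member is lower in 74, the other in none, and the call is too close in 2; this pair was itself counted for the class.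

Given a further pair from this class, estimate the difference in the conductor-like model of toluene by the one in the gas phase; eight times out of ten the two lie within 0.7 kcal/mol; the lower member stays the lower in 74 of 76 pairs that can be ranked; a difference changes by 0.3 kcal/mol in the median, a reaction energy on its own shifts by 1.4 kcal/mol: at least twice as much; agreement between the two settings is counted; the accuracy of the continuum model is a separate matter.

Held against that rule, this pair's difference changes by 0.7 kcal/mol, within the rule's 0.7 kcal/mol; the chloro member stays the lower member, in the gas phase and in the conductor-like model of toluene.

How often such an estimate holds was counted on some computed cases of the class; for further cases it may hold less often.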